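`COC[C@H:8]1[CH:7]=[N:4][CH2:5]1`

Start with what sits on the ring. C8 carries the one substituent, a methoxymethyl side chain: a methylene attached to C8, then an oxygen, then a methyl group. C8 also carries one hydrogen and is a stereocentre. Next to it stands C7, a ring carbon with one hydrogen, double-bonded to N4. N4 is joined to C5, a ring methylene, and C5 closes back to C8. The ring has four atoms, three carbons and one nitrogen. The reaction as drawn is `COC[C@H:8]1[CH:7]=[N:4][CH2:5]1>>COC/[CH:8]=[CH:7]\[N:4]=[CH2:5]`.

As drawn, from left to right, this step is a four-electron ring opening of a 1-azetine.

Side by side, the two drawings give four changes. C8-C5 breaks, and that opens the ring. C8-C7 rises to a double bond. N4-C5 rises to a double bond. C7-N4 drops to a single bond. One bond breaks as drawn, and no new bond forms. On the right there is an open chain that reads, from the methyl end, oxygen, side-chain methylene, C8, C7, N4, C5. The methylene C5 now stands at the tip of that chain, and C8 is a stereocentre no longer. The side chain appears on neither list of changes: its oxygen and its methyl group are drawn the same on both sides.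

Energy is the part the drawing leaves open, and for that I follow the calculation from left to right along the path. Throughout, energies are given in electronic energy at B3LYP-D3(BJ)/def2-SVP in the gas phase, unless something else is named, and a barrier is counted from the minimum at the reactant end of the path. By bond order is meant the Wiberg bond order in the IAO basis, by charge the IAO charge.

The bond to look at is C8-C5, the ring bond that joins the substituted carbon to the methylene. At 4% of the stretch of the path in which the bonds change the electronic energy at B3LYP-D3(BJ)/def2-SVP in the gas phase is 13.0 kcal/mol above the minimum at the reactant end of the path, with C8-C5 at 1.76 Å (bond order 0.92).

Is there a stopping place between the two ends? The path has a single stage.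

Where does the transition state lie? The transition state comes at 44% of the stretch of the path in which the bonds change, and judged by how far the bond changes have come, the transition state is central.

How high is the pass? The calculation gives a barrier in electronic energy above the minimum at the reactant end of the path at B3LYP-D3(BJ)/def2-SVP in the gas phase that comes to 34.0 kcal/mol, and beside it stands a barrier in electronic energy above the minimum at the reactant end of the path at ωB97M-V/def2-TZVP//B3LYP-D3(BJ)/def2-SVP in the gas phase that comes to 37.0 kcal/mol.

Beyond the pass, the bond to look at is again C8-C5: at 99% of the stretch of the path in which the bonds change the electronic energy at B3LYP-D3(BJ)/def2-SVP in the gas phase is 8.2 kcal/mol above the minimum at the reactant end of the path, with C8-C5 at 2.57 Å (bond order 0.12). At 99% of that stretch the path is not yet at its end: the energy there lies 15.3 kcal/mol above the minimum at the product end of the path. The step comes with a -7.1 kcal/mol reaction energy in electronic energy between the minima at the two ends of the path at B3LYP-D3(BJ)/def2-SVP in the gas phase.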